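`C(CC(CCC)(CC/[CH:10]=[N:9]/c1ccc(cc1)F)[N+](=O)[O-])C.C1[C:1]([N:3]2[C@@H](CCC2)[C:4]([OH:7])=O)=[CH:8]CCC1`

In the substrate, the imine carbon C10 carries one hydrogen and a carbon chain and is double-bonded to N9, which bears the fluorinated benzene ring. In the cyclohexanone proline enamine, C8 is double-bonded to C1, and C1 is bonded to the ring nitrogen N3; the ring carbon next to N3 carries the carboxylic acid group, with C4 joined to O7 and O7 to H7. The reaction as drawn is `C(CC(CCC)(CC/[CH:10]=[N:9]/c1ccc(cc1)F)[N+](=O)[O-])C.C1[C:1]([N:3]2[C@@H](CCC2)[C:4]([OH:7])=O)=[CH:8]CCC1>>[C@@H:10](CCC(CCC)(CCC)[N+]([O-])=O)([NH:9]c1ccc(F)cc1)[C@H:8]1/[C:1](=[N+:3]2\CCC[C@H]2[C:4]([O-:7])=O)CCCC1`. The drawing shows an addition of a proline enamine to an imine. Between the two sides, C10-C8 forms, N9-H7 forms and H7-O7 breaks. C1-C8 and C10-N9 each drop to a single bond, and N3-C1 becomes a double bond. The product carries a positive formal charge on N3 and a negative one on O7.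

Which number is the barrier of this one saddle point? How far does the kind of energy move it, and how far the zero of the count?

Counting starts at the isolated molecules, in gas-phase electronic energy, where nothing else is named. OrbMol v2 (a neural network potential) produced geometries and energies. For this saddle point the calculation shows a 2.9 kcal/mol barrier above the separated molecules, in electronic energy. The path was followed from a single starting conformer.

The next kind of energy on hand is free energy. The treatment of low modes after Grimme gives each vibration an entropy between that of a harmonic oscillator and that of a free rotor, nearer the rotor the softer the vibration, while zero-point energy and enthalpy stay harmonic. The barrier from the isolated molecules rises by 18.3 kcal/mol as free energy (1 atm, 298 K, Grimme's treatment of low modes) is used instead of electronic energy. The same saddle point then shows a 21.2 kcal/mol barrier above the separate molecules, in free energy.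

From where is the barrier counted? Two partners offer two zeros. The electronic barrier is 16.0 kcal/mol higher from the complex of both partners than from the isolated molecules. The second zero gives an 18.9 kcal/mol barrier above the two partners' complex, in electronic energy. Its free-energy counterpart is a 20.2 kcal/mol barrier above the complex of the two partners, in free energy.

This step has a reaction energy that comes to 4.3 kcal/mol between the path's two minima (the zero here is the complex, not the separated molecules), in electronic energy. The potential imitates ωB97M-V with def2-TZVPD. A fit to DFT on steps of this kind lowered the energy of the saddle point by three tenths of a kcal/mol. Zero-point energy is left out of the electronic energies, while a hydrogen moves in this step.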